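The bonds to be made in `CC[N+:6](=[CH2:7])[O-:5].Clc1cccc([C:1]#[N:2])c1>>CC[N:6]1[CH2:7][N:2]=[C:1](c2cccc(Cl)c2)[O:5]1` are C7-N2 and O5-C1; none has to be broken outright, while C7-N6 and N2-C1 each give up one unit of bond order as drawn. As drawn, from left to right, this step is a 1,3-dipolar cycloaddition of a nitrone to a nitrile. The nitrone `[CH2:7]=[N+:6]([O-:5])CC` carries its formal charges on two neighbouring atoms: N6 is positive and O5 negative. N6 has three neighbours: the ethyl group, O5 and the methylene end C7, to which it is joined by a double bond. C7 bears two hydrogens, and O5 is terminal, with N6 as its one neighbour. The nitrile `[N:2]#[C:1]c1cccc(Cl)c1` is a benzene ring with two substituents in a meta relation: the chlorine and the cyano group. The cyano group consists of C1 and N2, joined by a triple bond; C1 is attached to the ring and N2 is terminal. The two ends of the nitrone, C7 and O5, are separated by N6, and the nitrile offers the two atoms of one multiple bond. C7 is joined to N2 and O5 to C1, so the methylene end meets the nitrogen of the cyano group and the oxygen meets its carbon. C7-N6 drops to a single bond, and N2-C1 is drawn as a double bond in place of the triple one. The product holds a new ring of five atoms and bears no formal charges: C1 carries the chlorophenyl group, N6 the ethyl group, and C7 its two hydrogens. Counted from the separated molecules: electronic energies, gas phase, geometries from B3LYP-D3(BJ)/def2-SVP throughout. This step's barrier is 7.4 kcal/mol at B3LYP-D3(BJ)/def2-SVP and 12.7 kcal/mol at B3LYP-D3(BJ)/def2-TZVP: it moves by +5.3 kcal/mol. In its class, 36 steps computed alike, the same change comes to +4.7 kcal/mol in the median and to between +4.1 kcal/mol and +5.8 kcal/mol in eight of ten: this step lies inside that span. Add the class's median to a barrier at B3LYP-D3(BJ)/def2-SVP: in eight of ten or more of these steps the sum lay within 1.1 kcal/mol of the barrier at B3LYP-D3(BJ)/def2-TZVP; on a next step of the class allow for as much. For this step the sum is 12.1 kcal/mol and the barrier at B3LYP-D3(BJ)/def2-TZVP 12.7 kcal/mol: 0.6 kcal/mol apart, within the allowance; taken as it is, the barrier at B3LYP-D3(BJ)/def2-SVP misses that at B3LYP-D3(BJ)/def2-TZVP by 5.3 kcal/mol; this step is itself among the 36 steps counted.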